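Each reactant is a five-membered cyclic sulfone, `CC(C)C[C@@:9]1(C)[CH:1]=[CH:6][CH2:5][S:8]1(=O)=O` and `C[C@:9]1(c2ccc(Br)cc2)[CH:1]=[CH:6][CH2:5][S:8]1(=O)=O`. The ring runs from S8 through C9, C1 and C6 to C5, with a double bond between C1 and C6 and two oxygens on S8. C9 carries a methyl group in both members. Its other group is isobutyl in one member and 4-bromophenyl in the other. C9-S8 breaks, C5-S8 breaks, and sulfur dioxide leaves a diene running over C9, C1, C6 and C5. The varied group stands directly on an atom that loses a bond.

What should that group do to the barrier? The forecaster reasoned that electron deficiency or unpaired character would develop at C9 as C9-S8 lengthened. An aryl ring on C9 should delocalize that character. The ring should also begin to conjugate with the forming C9-C1 double bond. The para bromine should change this picture little. An isobutyl group should offer only weak stabilization and no conjugation with the forming diene. The forecaster concluded that the 4-bromophenyl member should have the lower barrier, by a gap typical for putting an aryl group in place of an alkyl group at such a carbon.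

Unless something else is named, an energy here is an electronic energy at ωB97M-V/def2-TZVP on geometries from B3LYP-D3(BJ)/def2-SVP in the gas phase, and a barrier is counted from the reactant at its lowest located minimum. Direction comes first: the blind forecast that the 4-bromophenyl member would have the lower barrier holds: the barrier in electronic energy above the reactant at its lowest located minimum at ωB97M-V/def2-TZVP//B3LYP-D3(BJ)/def2-SVP in the gas phase for the 4-bromophenyl member, 32.4 kcal/mol, is lower than that for the isobutyl member, 36.0 kcal/mol. In the calculation, the barrier in electronic energy above the reactant at its lowest located minimum at ωB97M-V/def2-TZVP//B3LYP-D3(BJ)/def2-SVP in the gas phase of the 4-bromophenyl member lies 3.6 kcal/mol below that of the isobutyl member. On the size of the gap, the blind forecast of 2.5 kcal/mol for the gap by which the 4-bromophenyl member would lie below the other, both barriers taken in electronic energy above the reactant at its lowest located minimum at ωB97M-V/def2-TZVP//B3LYP-D3(BJ)/def2-SVP in the gas phase, came out 1.1 kcal/mol too small, which counts as a hit.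

What happens at each transition state, bond by bond? The group was changed on C9, and the bond to look at next is the one from that carbon to sulfur. C9-S8 at the transition state of the 4-bromophenyl member, 2.46 Å, is shorter than that bond at the transition state of the isobutyl member, 2.53 Å. Bond orders are Wiberg bond orders in the IAO basis, at B3LYP-D3(BJ)/def2-SVP. On that scale, the share of its change in bond order that C9-S8 has made at the transition state of the isobutyl member, 69%, and that at the transition state of the 4-bromophenyl member, 65%, are about the same.

What of the other sulfur bond, at the methylene end of the ring? C5-S8 at the transition state of the isobutyl member, 2.18 Å, is shorter than that bond at the transition state of the 4-bromophenyl member, 2.28 Å, and the share of its change in bond order that C5-S8 has made at the transition state of the isobutyl member, 45%, is smaller than that at the transition state of the 4-bromophenyl member, 52%.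

How do the two sulfur bonds stand against each other within one member? At the transition state of the isobutyl member, C5-S8 is less advanced than C9-S8, and C5-S8 at the transition state of the isobutyl member, 2.18 Å, is shorter than C9-S8, 2.53 Å. In the other member, C9-S8 at the transition state of the 4-bromophenyl member, 2.46 Å, is longer than C5-S8, 2.28 Å.

Where on the path do the two saddle points stand? The transition state is central in both members.

Where does the step end? The reaction energy in electronic energy between the separate, relaxed molecules of the two sides at ωB97M-V/def2-TZVP//B3LYP-D3(BJ)/def2-SVP in the gas phase for the 4-bromophenyl member, 14.2 kcal/mol, is lower than that for the isobutyl member, 15.9 kcal/mol.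

Does the C5-S8 distance at the transition state go along with the barrier in this pair?

In this pair the lower barrier in electronic energy above the reactant at its lowest located minimum at ωB97M-V/def2-TZVP//B3LYP-D3(BJ)/def2-SVP in the gas phase goes with the longer C5-S8 distance at the transition state.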